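The question is how high the barrier of `C/[N+:5]([CH2-:3])=[CH:8]/[C:2](C)=O.CN(C)[CH:4]=[CH2:7]>>CN(C)[C@H:4]1[CH2:3][N:5](C)[C@H:8]([C:2](C)=O)[CH2:7]1` stands and what its transition state looks like. The forecaster could see the structures, the bonds that change, the level and the medium, and it could see no number of the calculation. As drawn, from left to right, this step is a 1,3-dipolar cycloaddition of an azomethine ylide to an alkene. Partner A is `[CH2-:3]/[N+:5](C)=[CH:8]\[C:2](C)=O`, which bears C2, C3, N5 and C8, and partner B is `[CH2:7]=[CH:4]N(C)C`, which bears C4 and C7.

The structures can be read first. C8 bears the acetyl group, C4 bears the dimethylamino group and N5 bears a methyl group, while C3 is a bare methylene end. Two bonds form, C8-C7 and C3-C4, and both C7-C4 and N5-C8 drop to single bonds. The drawn product holds a five-membered ring with one nitrogen.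

The forecaster reasoned that the acetyl group would pull electron density away from C8. It expected C3, with no stabilizing group, to carry the negative charge of the dipole, which is probably mistaken: although drawn on C3, that charge is better stabilized at C8, next to the acetyl group. The forecaster thought that the dimethylamino group would push electron density onto C7. On this reading C7 should be the nucleophilic carbon and C8 its activated partner, though this probably mistakes C8 for the ylide's electrophilic end, which is more likely C3. The forecaster concluded that the strongest single interaction would lie between C7 and C8. It expected C8-C7 to be well advanced at the transition state and C3-C4 to be stretched out behind it. The forecaster reasoned that the barrier should be low because, on its reading, the charges at C8-C7 would be complementary and the open dipole should be reactive. It expected an early transition state since both forming bonds should still be long there.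

Now the calculation, starting with the geometry. Along the path the bonds change in one stage, and the saddle point has a single imaginary frequency of 410i cm-1. The optimised structure has C8-C7 at 2.42 Å at the transition state. The forecast of 2.15 Å for C8-C7 came out 0.27 Å too short. The second new bond comes next, with C3-C4 at 2.17 Å. The forecast of 2.55 Å for C3-C4 came out 0.38 Å too long. The finished ring has C8-C7 at 1.57 Å at the product end of the path and C3-C4 at 1.55 Å.

The next question is how far the bonds have come, and here the charges are IAO charges and the bond orders are of Wiberg's kind, in the IAO basis, at B3LYP-D3(BJ)/def2-SVP. The saddle point carries a bond order of 0.28 for C8-C7 at the transition state and a bond order of 0.40 for C3-C4. It also has a bond order of 1.50 for C7-C4 and a bond order of 1.31 for C3-N5. C8-C7 stands at 29% of its change in bond order, and C3-C4 stands at 41% of its change in bond order. The two forming bonds have made 35% of their change in bond order on average. The same structure has a synchronicity of 0.83 at the transition state. The blind forecast that the transition state would be early holds: this is an early transition state.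

That leaves the energy, and unless something else is named, barriers are counted from the separated molecules and given in electronic energy, in the gas phase, at ωB97M-V/def2-TZVP//B3LYP-D3(BJ)/def2-SVP. The path computed for this step runs through the endo saddle point. Among the frontier orbitals, the gap from the HOMO of partner B to the LUMO of partner A at B3LYP-D3(BJ)/def2-SVP, 4.0 eV, is smaller than the gap from the HOMO of partner A to the LUMO of partner B at B3LYP-D3(BJ)/def2-SVP, 6.3 eV. Between the two sides of the step stands a reaction energy of -50.7 kcal/mol in electronic energy between the separate, relaxed molecules of the two sides at ωB97M-V/def2-TZVP//B3LYP-D3(BJ)/def2-SVP in the gas phase. The climb can be split by partner: the 14.1 kcal/mol of electronic energy to distort partner A, the 14.4 kcal/mol of electronic energy to distort partner B and the electronic interaction energy of -19.2 kcal/mol between them add up to the barrier of 9.3 kcal/mol in electronic energy above the separated molecules at B3LYP-D3(BJ)/def2-SVP in the gas phase. For the height itself, with the saddle point and the minima on both sides kept as optimised at B3LYP-D3(BJ)/def2-SVP, the barrier in electronic energy above the separated molecules in the gas phase comes to 9.3 kcal/mol at B3LYP-D3(BJ)/def2-SVP, 17.9 kcal/mol at B3LYP/6-31G(d), 11.0 kcal/mol at M06-2X/6-311+G(d,p), 10.9 kcal/mol at ωB97X-D/def2-SVP and 12.3 kcal/mol at ωB97M-V/def2-TZVP. The blind forecast of 9.0 kcal/mol for the barrier in electronic energy above the separated molecules at ωB97M-V/def2-TZVP//B3LYP-D3(BJ)/def2-SVP in the gas phase came out 3.3 kcal/mol too low.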